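On seeing `c1c(cccc1)CN1CCC(CC[N:3](CCC[CH2:5][Br:1])C(c2ccc(F)cc2)c2ccc(F)cc2)CC1>>c1c(cccc1)CN1CCC(CC[N+:3]2(CCC[CH2:5]2)C(c2ccc(cc2)F)c2ccc(F)cc2)CC1.[Br-:1]`, the forecaster thought of charge. It reasoned that two neutral groups would become a cation and a bromide anion. It expected the gas phase to offer that charge no support, and it thought this would raise the barrier.

The drawing shows a displacement of bromide by an amine of the same chain, which closes a ring.

What do the drawn structures show? N3 carries a four-carbon chain with Br1 on its terminal carbon, C5. N3-C5 forms and C5-Br1 breaks. In the product the new ring holds five atoms, and its nitrogen bears a formal positive charge.

What should moderate the barrier? The forecaster reasoned that the tether would hold the nucleophile close to its target. It expected only a few rotors to be frozen. It judged bromide a good leaving group and the primary carbon unhindered. It thought the three substituents on the nitrogen would make it fairly electron rich.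

What should work against the reaction? The forecaster expected the diarylmethyl group to cost something as the nitrogen became tetrahedral. It thought the aryl rings would slightly reduce the nucleophilicity. It also expected the short tether to bend the attack away from a straight line. The forecaster judged that these effects would balance in one free energy barrier.

What should the transition state look like? The forecaster pictured a late structure in the gas phase. It expected strong ion-pair character and a considerable stretch of the leaving group bond. It thought the forming bond would remain longer than in the product, with the ring holding the atoms together.

Both geometries and energies rest on OrbMol v2 (a neural network potential). Throughout, the scale is gas-phase free energy (1 atm, 298 K, low modes treated after Grimme), from the starting minimum.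

How high is the climb? The computation gives a 28.1 kcal/mol barrier. The blind forecast of 25.0 kcal/mol for the barrier lay 3.1 kcal/mol too low. The path began from one starting conformer.

And the balance of the whole step? For the reaction as drawn there is a reaction energy that comes to 3.3 kcal/mol between the two end minima, where the products stay together as an ion pair.

How far apart are the nitrogen and the carbon at the saddle point? The product has an N3-C5 distance of 1.53 Å at the product end of the path, and the computed saddle point shows N3-C5 of length 2.01 Å at the saddle. The guess of 2.05 Å for N3-C5 proved 0.04 Å too long.

What do the bond orders say? Here, GFN2-xTB gave the Wiberg bond orders. The computed structure has N3-C5 with a bond order of 0.36 in the transition state.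

What remains of the link to bromine? Turning to the bromide, the calculation reports C5-Br1 with a bond order of 0.52. The reactant has C5-Br1 at 1.95 Å at the reactant end, and the saddle point has C5-Br1 measuring 2.54 Å in the transition structure. The forecast of 2.60 Å for C5-Br1 lay 0.06 Å too long. The potential imitates ωB97M-V/def2-TZVPD. The reaction energy is uphill only because nothing solvates the ions in the gas phase: in a polar solvent such a ring closure runs downhill, to the ammonium salt.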